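The bonds to be made, and any to be broken, carry the atom labels of the reaction as drawn, `Fc1ccc([C:2]#[N+:9][O-:4])cc1.[CH:8]#[CH:1]>>Fc1ccc(-[c:2]2[n:9][o:4][cH:1][cH:8]2)cc1`. As drawn, from left to right, this step is a 1,3-dipolar cycloaddition of a nitrile oxide to an alkyne. The left side holds two molecules. One is a nitrile oxide, a chain of three atoms, C2, N9 and O4, in which C2 is triple-bonded to N9 and N9 is singly bonded to O4. N9 carries a formal positive charge and O4 a formal negative charge. C2 bears a phenyl ring with a fluorine atom para to it. The other molecule is acetylene, with the triple bond C8-C1 and one hydrogen on each of its two carbons. The right side holds one molecule, an isoxazole, whose ring of five atoms runs C2, N9, O4, C1, C8 and back to C2. C2-C8 forms, joining the nitrile oxide carbon to one alkyne carbon. O4-C1 forms, joining the oxygen to the other alkyne carbon. No bond is drawn as broken. C2-N9 and C8-C1, triple on the left, are ring bonds on the right, and the formal charges on N9 and O4 are gone. Electronic energies in the gas phase are used throughout; the geometries come from B3LYP-D3(BJ)/def2-SVP and stay the same at both levels; each reaction energy is taken between the separate, relaxed molecules of the two sides. From B3LYP-D3(BJ)/def2-SVP to B3LYP-D3(BJ)/def2-TZVP this step's reaction energy goes from -82.7 kcal/mol to -76.8 kcal/mol, a shift of +5.9 kcal/mol. For this class (231 counted steps), the same change of level shifts the reaction energy by +6.5 kcal/mol in the median, by +5.4 kcal/mol to +7.7 kcal/mol in eight of ten; this step, one of those counted, lies inside that span. With a further step of this class in hand, add 6.5 kcal/mol to the value at B3LYP-D3(BJ)/def2-SVP, and the result estimates its reaction energy at B3LYP-D3(BJ)/def2-TZVP, give or take 1.2 kcal/mol (how far the span above reaches from its median); such a margin covers the move from one level to the other and says nothing of the error left at the second. On this step: -82.7 kcal/mol plus 6.5 kcal/mol gives -76.2 kcal/mol; the value computed at B3LYP-D3(BJ)/def2-TZVP is -76.8 kcal/mol, a gap of 0.6 kcal/mol, inside the margin.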